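The forecaster had before it the drawn structures, the bonds that change, and the level and medium of the calculation that was to follow; it had no energy, no length and no bond order. The reactant is `[H]/N=[C:8](\[NH:4]O)[O:7][CH:6](C)C`, in which C8 carries an imine nitrogen, the oxygen O7 and the nitrogen N4. O7 bears the isopropyl carbon C6, and N4 bears a hydroxyl group. The products are `C[CH:6](C)[NH:4]O` and `N=[C:8]=[O:7]`. In going from one side to the other, C6-N4 forms, C6-O7 breaks and N4-C8 breaks, and the four atoms C6, O7, C8 and N4 make up the ring of the transition state.

From this the forecaster reasoned that an alkyl group handed across four centres should be costly, since the nitrogen lone pair would have to reach C6 at an angle away from linear. It expected three things to ease the cost. The forecaster thought that the two methyl groups on C6 would let that carbon carry positive charge. It reasoned that the hydroxyl group on N4 should make this nitrogen a good nucleophile toward such a carbon. The forecaster argued that the release of a small cumulene would repay part of the price. On balance it expected a barrier that would be high yet short of extreme. For the geometry the forecaster pictured an open arrangement in which C6-N4 would still be long and N4-C8 would be clearly stretched beyond a single bond. The forecaster judged that breaking and forming would balance, and it concluded that the transition state should be central.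

The optimised saddle point has a single imaginary frequency of 341i cm-1. The new bond comes with a C6-N4 distance of 2.33 Å at the transition state; for this bond, the forecast of 2.10 Å for C6-N4 is 0.23 Å shorter than the calculated value. The bond from the migrating carbon to oxygen starts from a C6-O7 distance of 1.45 Å at the reactant end of the path and is found with a C6-O7 distance of 2.31 Å at the transition state. The third bond starts from an N4-C8 distance of 1.41 Å at the reactant end of the path and shows an N4-C8 distance of 1.49 Å at the transition state. The forecast of 1.85 Å for N4-C8 is 0.36 Å longer than the calculated value.

How far each bond has come is counted in bond orders: by bond order is meant the Wiberg bond order in the IAO basis, by charge the IAO charge, at B3LYP-D3(BJ)/def2-SVP. On this count C6-O7 has covered 73% of the way to its product bond order at the transition state, while C6-N4 has covered 29% of the way to its product bond order. For the bond between nitrogen and C8, N4-C8 has covered 17% of the way to its product bond order. Over the set, the three forming and breaking bonds have made 40% of their change in bond order on average. As to where the saddle point lies along the path, the blind forecast that the transition state would be central does not hold: the transition state is early.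

The energy remains, and its convention needs stating: barriers are counted from the minimum at the reactant end of the path; unless something else is named they are given in electronic energy, in the gas phase, at ωB97M-V/def2-TZVP//B3LYP-D3(BJ)/def2-SVP. The two ends of the path are separated by a -1.8 kcal/mol reaction energy in electronic energy between the minima at the two ends of the path at ωB97M-V/def2-TZVP//B3LYP-D3(BJ)/def2-SVP in the gas phase. Between them the calculation places a 69.9 kcal/mol barrier in electronic energy above the minimum at the reactant end of the path at ωB97M-V/def2-TZVP//B3LYP-D3(BJ)/def2-SVP in the gas phase. Regarding this height, the blind forecast of 44.0 kcal/mol for the barrier in electronic energy above the minimum at the reactant end of the path at ωB97M-V/def2-TZVP//B3LYP-D3(BJ)/def2-SVP in the gas phase lies 25.9 kcal/mol under the calculated value.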